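How high is the barrier of this step at the level of its geometry, and what does it come to at the other levels of theory?

In `CC[C:1]#[N+:9][O-:8]` an ethyl group sits on C1, and C1 is triply bonded to N9, which carries O8; the formal charge is plus on N9 and minus on O8. In `CSC1=CC(=O)[CH:3]=[CH:7]C1=O` the atoms C3 and C7 share a double bond, each bears one hydrogen, and each has a carbonyl group next to it. A methylthio group stands on the ring carbon beyond the carbonyl group next to C7. This molecule has a ring of six carbon atoms. The two partners give `CC[C:1]1=[N:9][O:8][C@@H:7]2C(=O)C(SC)=CC(=O)[C@H:3]12`. Two bonds form, C1-C3 and O8-C7. C3-C7 drops to a single bond, and C1-N9 drops to a double bond. At the saddle point the reacting atoms form a ring of five atoms.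

The step drawn here, read from left to right, is a 1,3-dipolar cycloaddition of a nitrile oxide to an alkene.

The saddle point and the minima on both sides were optimised at B3LYP-D3(BJ)/def2-SVP in the gas phase; every other level here is a single point on those structures. How high does the saddle point stand, and how much energy separates the two sides?

The level is B3LYP-D3(BJ)/def2-SVP in the gas phase, the energies are given in electronic energy and a barrier is counted from the separated molecules, unless something else is named. The calculation finds a barrier that comes to 2.0 kcal/mol in electronic energy above the separated molecules at B3LYP-D3(BJ)/def2-SVP in the gas phase. Across the whole step there is a -34.4 kcal/mol reaction energy in electronic energy between the separate, relaxed molecules of the two sides at B3LYP-D3(BJ)/def2-SVP in the gas phase.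

Now the single points. The first of them yields a barrier that comes to 8.1 kcal/mol in electronic energy above the separated molecules at M06-2X/6-311+G(d,p)//B3LYP-D3(BJ)/def2-SVP in the gas phase. For the whole step it has a -39.6 kcal/mol reaction energy in electronic energy between the separate, relaxed molecules of the two sides at M06-2X/6-311+G(d,p)//B3LYP-D3(BJ)/def2-SVP in the gas phase. With B3LYP-D3(BJ)/def2-SVP as the reference, M06-2X/6-311+G(d,p)//B3LYP-D3(BJ)/def2-SVP gives a barrier, counted from the separated molecules, that is 6.1 kcal/mol higher, in electronic energy in the gas phase.

The second single point brings a barrier that comes to 7.8 kcal/mol in electronic energy above the separated molecules at ωB97X-D/6-311+G(d,p)//B3LYP-D3(BJ)/def2-SVP in the gas phase. Over the whole step it has a -38.3 kcal/mol reaction energy in electronic energy between the separate, relaxed molecules of the two sides at ωB97X-D/6-311+G(d,p)//B3LYP-D3(BJ)/def2-SVP in the gas phase. With B3LYP-D3(BJ)/def2-SVP as the reference, ωB97X-D/6-311+G(d,p)//B3LYP-D3(BJ)/def2-SVP gives a barrier, counted from the separated molecules, that is 5.8 kcal/mol higher, in electronic energy in the gas phase.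

One level remains, with the name of the geometry's own level but another basis set. What comes out there? The whole step has a -37.3 kcal/mol reaction energy in electronic energy between the separate, relaxed molecules of the two sides at B3LYP-D3(BJ)/6-31G(d)//B3LYP-D3(BJ)/def2-SVP in the gas phase. The saddle point has a barrier that comes to 1.0 kcal/mol in electronic energy above the separated molecules at B3LYP-D3(BJ)/6-31G(d)//B3LYP-D3(BJ)/def2-SVP in the gas phase and a barrier that comes to 11.8 kcal/mol in electronic energy above the complex of the two partners at B3LYP-D3(BJ)/6-31G(d)//B3LYP-D3(BJ)/def2-SVP in the gas phase. The depth of the complex is no sharp number here: in a double-zeta basis close partners borrow each other's basis functions, and that lowers both the complex and the transition state by a few kcal/mol against the separated molecules.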